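The bonds to be made in `CO[C:6]([CH:2]=[CH2:1])=[CH2:7].CCOC(=O)[C:4]#[CH:8]>>CCOC(=O)[C:4]1=[CH:8][CH2:7][C:6](OC)=[CH:2][CH2:1]1` are C1-C4 and C7-C8. Both are carbon-carbon bonds between the two partners: C1, a methylene end of `[CH2:1]=[CH:2][C:6](=[CH2:7])OC`, is joined to C4, the alkyne carbon that bears the ester group in `[CH:8]#[C:4]C(=O)OCC`, and C7, the other methylene end, is joined to C8, the terminal alkyne carbon. No bond is drawn as breaking, yet the pattern of multiple bonds shifts. C2-C6 rises to a double bond. C1-C2 drops to a single bond, and C6-C7 drops to a single bond. C4-C8 is drawn as a triple bond in `[CH:8]#[C:4]C(=O)OCC` and as a double bond in `CCOC(=O)[C:4]1=[CH:8][CH2:7][C:6](OC)=[CH:2][CH2:1]1`. The methoxy group stays on C6 and the ester group on C4, and the six-membered ring of the product carries both.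

The step drawn here, read from left to right, is a Diels-Alder reaction with an alkyne as the dienophile. Turning an acyl group about its bond to the alkyne carbon can give more than one saddle point, and only one of them is given here, so its barrier is not shown to be the lowest; in a check of twelve reactions of ester and ketone alkynes (b3lyp-d3bj with def2-svp, three starts each, one group turned) two or three were found, the next about as high as the lowest on ten.

What, then, is the barrier of this step? From which starting point is it counted, and how far does the figure move on the same geometries when the level of theory changes?

Any figure needs a convention: unless something else is named, barriers are counted from the separated molecules and given in electronic energy, in the gas phase, at ωB97M-V/def2-TZVP//B3LYP-D3(BJ)/def2-SVP. For the saddle point of this step, the calculation finds a barrier of 20.3 kcal/mol above the separated molecules, in electronic energy at ωB97M-V/def2-TZVP//B3LYP-D3(BJ)/def2-SVP in the gas phase.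

The starting point is the first thing to vary. The two partners also form a complex, the minimum at the reactant end of the path, and that minimum is a zero of its own. On that zero, the same saddle point has a barrier of 24.5 kcal/mol above the complex of the two partners, in electronic energy at ωB97M-V/def2-TZVP//B3LYP-D3(BJ)/def2-SVP in the gas phase. How far apart do the two zeros lie at the level on which the geometries were optimised? Counted from the complex of the two partners the barrier in electronic energy at B3LYP-D3(BJ)/def2-SVP in the gas phase is 5.7 kcal/mol higher than counted from the separated molecules. One caution: in a basis of this size each partner borrows the other's basis functions once the two are close, which lowers the complex and the transition state by a few kcal/mol against the separated molecules (basis-set superposition).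

The level of theory is the second thing to vary, with the structures held as they are. On the geometries optimised at B3LYP-D3(BJ)/def2-SVP, the saddle point's and those of the minima on both sides, the barrier in electronic energy above the separated molecules in the gas phase comes to 13.2 kcal/mol at B3LYP-D3(BJ)/def2-SVP, 11.6 kcal/mol at B3LYP-D3(BJ)/6-31G(d), 16.9 kcal/mol at M06-2X/6-31G(d) and 20.3 kcal/mol at ωB97M-V/def2-TZVP. Two of these figures can be read as shifts from the level that produced the geometries. In electronic energy in the gas phase, the change from B3LYP-D3(BJ)/def2-SVP to B3LYP-D3(BJ)/6-31G(d)//B3LYP-D3(BJ)/def2-SVP lowers the barrier, counted from the separated molecules, by 1.6 kcal/mol. Alongside it, in electronic energy in the gas phase, the change from B3LYP-D3(BJ)/def2-SVP to M06-2X/6-31G(d)//B3LYP-D3(BJ)/def2-SVP raises the barrier, counted from the separated molecules, by 3.7 kcal/mol.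

Where does the step lead? The path ends with a reaction energy of -62.4 kcal/mol between the minima at the two ends of the path, in electronic energy at ωB97M-V/def2-TZVP//B3LYP-D3(BJ)/def2-SVP in the gas phase. The step also shows a reaction energy of -63.9 kcal/mol between the minima at the two ends of the path, in electronic energy at B3LYP-D3(BJ)/def2-SVP in the gas phase.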